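Notes to self: frontier orbitals open this one, for the step `C[O:3][C:6]CC(F)(F)F.C1CC1[SiH3:1]>>C[O:3][C@H:6](CC(F)(F)F)[SiH2:1]C1CC1`. Partner A is `C[O:3][C:6]CC(F)(F)F`, which bears O3 and C6, and partner B is `[SiH3:1]C1CC1`, which bears Si1 and H1. Which partner gives electrons to which? Partner A has the HOMO of partner A at -5.8 eV at B3LYP-D3(BJ)/def2-SVP and the LUMO of partner A at -1.5 eV at B3LYP-D3(BJ)/def2-SVP. Partner B has the HOMO of partner B at -8.0 eV at B3LYP-D3(BJ)/def2-SVP and the LUMO of partner B at 1.1 eV at B3LYP-D3(BJ)/def2-SVP. Two pairings are open here. The gap from the HOMO of partner A to the LUMO of partner B at B3LYP-D3(BJ)/def2-SVP, 7.0 eV, is larger than the gap from the HOMO of partner B to the LUMO of partner A at B3LYP-D3(BJ)/def2-SVP, 6.5 eV.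

Now the drawing. As drawn, from left to right, this step is an insertion of a singlet carbene into the Si-H bond of a hydrosilane. On the left, C6 has two bonds: one to O3, which carries a methyl group, and one to the methylene that leads to the trifluoromethyl group. On the right, C6 has four bonds, with Si1 and H1 added. Two bonds form, C6-Si1 and C6-H1, and one breaks, Si1-H1. Si1 also carries a three-membered carbon ring and two further hydrogens, and these stay put in the drawing.

A convention for the bond talk: bond orders are Wiberg bond orders in the IAO basis and charges are IAO charges, at B3LYP-D3(BJ)/def2-SVP. What I want to know at the saddle point: does the hydrogen stay on Si1 while silicon reaches C6, or do all three bonds move at one pace? And where on the path does the structure lie?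

The optimised transition state has 2.33 Å for C6-Si1 and 2.06 Å for C6-H1 and 1.53 Å for Si1-H1 at the transition state. For comparison, Si1-H1 starts from an Si1-H1 distance of 1.49 Å at the reactant end of the path, and the product has a C6-Si1 distance of 1.92 Å at the product end of the path and a C6-H1 distance of 1.11 Å. Now the progress of each bond. C6-Si1 stands at 34% of its change in bond order at the transition state; C6-H1 stands at 15% of its change in bond order; Si1-H1 stands at 18% of its change in bond order. C6-Si1 is further along than C6-H1 at the transition state, and C6-Si1 is further along than Si1-H1 at the transition state. At the transition state, Si1-H1 and C6-H1 are about equally far along. Over the whole set, the three forming and breaking bonds have made 23% of their change in bond order on average at the transition state, and the calculation has a synchronicity of 0.74 at the transition state. As for the place on the path, this is an early transition state.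

Which way has charge moved by then? Partner A has given up 0.06 e of charge at the transition state, and partner B has taken up 0.06 e of charge at the transition state.

Energies come next, with their convention: unless the sentence names something else, read every energy as electronic energy with zero-point energy at ωB97M-V/def2-TZVP on geometries from B3LYP-D3(BJ)/def2-SVP in the gas phase and every barrier as measured from the separated molecules. What does it cost to bend each partner into shape? The electronic distortion energy of partner A at B3LYP-D3(BJ)/def2-SVP in the gas phase, 1.1 kcal/mol, is smaller than that of partner B, 5.4 kcal/mol. Against that cost stands an electronic interaction energy of -9.2 kcal/mol between the two distorted partners at the transition state at B3LYP-D3(BJ)/def2-SVP in the gas phase.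

How high is the climb? The calculation gives a barrier of 1.2 kcal/mol at ωB97M-V/def2-TZVP//B3LYP-D3(BJ)/def2-SVP in the gas phase, in electronic energy with zero-point energy, above the separated molecules. Beside it stands a barrier of 3.6 kcal/mol at ωB97M-V/def2-TZVP//B3LYP-D3(BJ)/def2-SVP in the gas phase, in electronic energy with zero-point energy, above the complex of the two partners. And where does the step end? It ends with a reaction energy of -67.0 kcal/mol at ωB97M-V/def2-TZVP//B3LYP-D3(BJ)/def2-SVP in the gas phase, in electronic energy with zero-point energy, between the separate, relaxed molecules of the two sides.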